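Here, class, is what the forecaster had in front of it: `c1[n:3]cc2cccc(c2c1)OCc1cccc2nonc12.C[CH2:9][Br:4]>>o1nc2c(n1)cccc2COc1cccc2c[n+:3](ccc12)[CH2:9]C.[Br-:4]`. The forecaster reasoned that the lone pair of N3 should attack C9 from the back and expel bromide in one displacement.

As drawn, the step is a substitution of halide by a pyridine-type ring nitrogen.

Read the drawing with me: N3-C9 forms and C9-Br4 breaks. What would you make of the charges? The forecaster reasoned that two neutral molecules would become a cation and an anion. It reasoned that only the mutual attraction of those ions would help. The forecaster concluded that the transition state would be strongly dipolar, high in energy and late.

What about the nitrogen? The forecaster judged N3 to be open to attack, with hydrogen-bearing carbons on both sides. It expected the fused ring to make N3 slightly more nucleophilic than the nitrogen of pyridine. The forecaster expected the remote benzoxadiazole unit to act mainly through polarizability. It expected the methyl group on C9 to raise the barrier slightly, and bromide should help as a good leaving group. Some benefit was also expected from dipole attraction between the two molecules. From these points the forecaster guessed one figure for the barrier.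

And the two bonds? The forecaster pictured C9-Br4 stretched well beyond its normal length, with charge gathering on the bromine. It expected N3-C9 to be fairly short, closer to the final bond than to a van der Waals contact.

Now you can open the calculation.

The source of geometries and energies is OrbMol v2, which is a neural network potential.

Keep in mind that gas-phase electronic energy is meant, measured from the separate molecules, unless said otherwise.

How high is the step, then? The calculation shows a 27.2 kcal/mol barrier. The blind guess of 23.0 kcal/mol for the barrier was 4.2 kcal/mol too low. The barrier is that of a single starting conformer.

Next come the bonds, and one note belongs here: GFN2-xTB provided charges and Wiberg bond orders. Look at the bond that forms. The optimised structure shows N3-C9 with a bond order of 0.41 at the saddle point. Its distance comes out as N3-C9 at 1.93 Å at the saddle point. The forecast of 2.05 Å for N3-C9 ended up 0.12 Å too long. For scale, set beside it N3-C9 at 1.49 Å at the end of the path.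

And the bond that breaks? Your reference here is C9-Br4 at 1.96 Å in the path's first minimum. The saddle point shows C9-Br4 with a bond order of 0.46 in the transition structure. The distance to read beside that is C9-Br4 at 2.54 Å at the saddle. The forecast of 2.50 Å for C9-Br4 lay 0.04 Å too short. The potential was fitted to ωB97M-V with def2-TZVPD.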